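Bonds to make and break in `O=C(C1CC1)[C@H]1C[C@H:1]2[CH:4]=[CH:7][C@@H:6]1[N:3]=[N:5]2>>O=C(C1CC1)[C@H]1C[CH:1]=[CH:4][CH:7]=[CH:6]1.[N:5]#[N:3]`: C1-N5 and N3-C6 break, and no new bond forms between atoms that were apart. One neutral molecule goes in and two come out. In the starting molecule, C1, C4, C7, C6, N3 and N5 are joined in a ring that holds two double bonds, one between C4 and C7 and one between N3 and N5. C1 and C6 each carry one hydrogen, and they are linked a second way through two further carbons: a methylene on C1 and a methine on C6. That methine is the only substituted carbon of the link. It bears a ketone, and the carbonyl carbon has a cyclopropyl ring on its other side. As the two nitrogens leave as dinitrogen, N5-N3 rises to a triple bond. On the carbon side, C1-C4 and C6-C7 rise to double bonds and C7-C4 drops to a single bond, leaving C1 and C6 as alkene carbons with one hydrogen each, the two ends of a conjugated diene in an all-carbon ring.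

We have computed 30 reactions of this reaction's class ourselves and counted them into a card (a summary in numbers, counted over reactions of one class); as drawn, each of them is a retro-Diels-Alder loss of dinitrogen from the bridged adduct of an azine and an alkene or allene; they all start from the adduct of 3-methyl-1,2,4,5-tetrazine, pyridazine or a 1,2,4-triazine, and a monosubstituted alkene, an (E)-1,2-disubstituted alkene, a 1,1-disubstituted alkene or a cyclopropene; in all they have 13 to 15 non-hydrogen atoms. Electronic energies throughout, at ωB97M-V/def2-TZVP//B3LYP-D3(BJ)/def2-SVP in the gas phase; barriers are measured from the minimum at the reactant end of the path. 10.2 kcal/mol is the card's median barrier, and 9.3 kcal/mol to 12.6 kcal/mol holds eight of ten of its barriers. For a member left out, the estimate by the others' median lies 1.1 kcal/mol from its calculated barrier on the mean; it comes within two kcal/mol for 83% of the members. The estimate for this reaction is 10.2 kcal/mol: the median of the members beside it. Computed for this reaction itself, the barrier is 10.1 kcal/mol. Among the card's barriers this one lies inside the span that holds eight of ten. By 0.1 kcal/mol the estimate is too high: a miss smaller than the card's mean error, 1.1 kcal/mol. Of the two breaking bonds the card counts, in each reaction, the shorter and the longer; at the saddle point, in eight of ten of the card's reactions the shorter breaking bond (C1-N5 here) measures between 1.77 Å and 1.81 Å; the card's estimate is 1.80 Å, the calculated length 1.81 Å; in eight of ten of the card's reactions the longer breaking bond (N3-C6 here) measures between 1.83 Å and 1.88 Å; the card's estimate is 1.84 Å, the calculated length 1.83 Å.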